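What happens to the bonds in `CC(C)(C)[C:2](C(=[OH+])[C:6](Cl)=[CH2:9])=[CH2:1]>>CC(C)(C)[C:2]1=C(O)[C+:6](Cl)[CH2:9][CH2:1]1`, and how much does the barrier of this step depend on the way it is calculated?

The step drawn here, read from left to right, is a Nazarov cyclisation.

Start with the bonds that have to be made and broken. One bond has to be made: C9-C1, which joins the two methylene ends of the cation. No bond breaks outright. C9-C6 drops to a single bond, and C2-C1 drops to a single bond.

Now look at the molecule that carries these changes. The reactant is an open-chain cation. At its centre stands an unlabelled carbon with a protonated carbonyl oxygen, and as drawn the positive charge sits on that oxygen. This central carbon is bonded to C2 on one side and to C6 on the other. C2 bears a tert-butyl group and is double-bonded to the methylene carbon C1. C6 bears a chlorine atom and is double-bonded to the methylene carbon C9. The carbon chain therefore runs from C1 through C2, the central carbon and C6 to C9, five carbons in all, so a bond between its two ends closes a ring.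

The product has a five-membered carbon ring. Its new link, C9-C1, connects two methylene groups. The formal positive charge now stands on C6, which still bears the chlorine atom. The oxygen is a neutral hydroxyl group, and the carbon bearing it is double-bonded to C2.

The geometries come from B3LYP-D3(BJ)/def2-SVP; the barriers, electronic energies in the gas phase, count from the reactant at its lowest located minimum.

From M06-2X/def2-TZVP to ωB97M-V/def2-TZVP this step's barrier goes from 12.6 kcal/mol to 12.5 kcal/mol: by -0.1 kcal/mol.

Of its class 133 steps are computed alike: for them that move has a median of -0.7 kcal/mol, and eight of ten lie between -1.4 kcal/mol and -0.2 kcal/mol: this step lies over the upper end of that span.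

For a next step of this class computed alike: add the class's median to the barrier at M06-2X/def2-TZVP and allow for 0.7 kcal/mol: in eight of ten or more of these steps the sum lay that near the barrier at ωB97M-V/def2-TZVP.

On this step itself 12.6 kcal/mol with the median added gives 11.9 kcal/mol, 0.6 kcal/mol from the 12.5 kcal/mol at ωB97M-V/def2-TZVP: within that allowance; the allowance is the longer of the span's two sides, so a step beyond the span's nearer end can still lie within the allowance; taken as it is, the barrier at M06-2X/def2-TZVP misses that at ωB97M-V/def2-TZVP by 0.1 kcal/mol; this step is one of the 133 steps counted.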